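`CC[S+:4]([CH2:5][CH3:8])[CH-:1]c1ccc([N+](=O)[O-])cc1>>[CH2:8]=[CH2:5].CC[S:4][CH2:1]c1ccc([N+](=O)[O-])cc1`

`CC[S+:4]([CH2:5][CH3:8])[CH-:1]C#N>>[CH2:8]=[CH2:5].CC[S:4][CH2:1]C#N`

The two reactions shown share their class: either one, taken from left to right as drawn, is an alpha',beta elimination of a free sulfonium ylide over five centres, the ylide carbon taking the beta hydrogen, giving an alkene and a sulfide.

The frame is the same in both reactions. The left-hand side is one molecule: a sulfur, S4, with a positive formal charge, carrying two ethyl groups and the carbon C1, and C1 has a negative formal charge. One of those ethyl groups is the one that reacts: C5 is its carbon on S4, C8 is its methyl end, and H8 is a hydrogen on C8. The right-hand side is two molecules in each case: ethene, made of C5 and C8, and a sulfide in which S4 holds the remaining ethyl group and C1. The formal charges on S4 and C1 are gone there.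

Both reactions make the same bond changes. One new bond stands on the right-hand side, H8-C1. Two bonds are gone, H8-C8 and C5-S4. C8-C5 rises to a double bond.

The one thing changed is the group on C1. In the 4-nitrophenyl member it is a benzene ring joined to C1 through a ring carbon, with the nitro group on the ring position opposite that carbon. In the cyano member it is a cyano group joined to C1 through its carbon. Either group sits directly on C1, an atom whose bonds change, on the left-hand side and the right-hand side alike.

One definition serves both members: right-hand side less left-hand side, taken between the separate, relaxed molecules of the two sides; the four numbers rest on the structures optimised at B3LYP-D3(BJ)/def2-SVP; lower means more negative or less positive, and a lower member is named only where the two differ by more than 1.0 kcal/mol; the reaction energies compared are electronic ones, for the gas phase.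

At M06-2X/def2-TZVP the 4-nitrophenyl member shows a reaction energy of -14.1 kcal/mol, the cyano member one of -7.7 kcal/mol; the two differ by 6.4 kcal/mol, with the 4-nitrophenyl member the lower.

The reaction energies at ωB97M-V/def2-TZVP are -15.1 kcal/mol (the 4-nitrophenyl member) and -7.8 kcal/mol (the cyano member); the two differ by 7.3 kcal/mol, with the 4-nitrophenyl member the lower.

The difference, the cyano member's reaction energy less the 4-nitrophenyl member's, is itself a reaction energy: that of a formal exchange, the cyano member's reaction run forwards and the 4-nitrophenyl member's run backwards.

The step from M06-2X/def2-TZVP to ωB97M-V/def2-TZVP changes the reaction energy of the 4-nitrophenyl member by -1.0 kcal/mol and that of the cyano member by -0.1 kcal/mol; the difference between the two changes by 0.9 kcal/mol, from +6.4 kcal/mol to +7.3 kcal/mol.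

The count for this class covers 45 pairs built from 38 reactions: a pair's difference changes by a median of 0.4 kcal/mol, against 0.9 kcal/mol for a reaction energy alone, both as sizes; in eight pairs out of ten the change is 0.9 kcal/mol or less; of 30 pairs with a lower member at M06-2X/def2-TZVP, that member is still the lower at ωB97M-V/def2-TZVP in 27, the other one in none, and the call is too close in 3; this pair is one of the pairs counted for the class.

Looking ahead to the next pair of this class, no correction is applied: the difference at M06-2X/def2-TZVP is taken over at ωB97M-V/def2-TZVP, and eight times out of ten that misses by 0.9 kcal/mol or less; the lower member stays the lower in 27 of 30 pairs that can be ranked; a difference changes by 0.4 kcal/mol in the median, a reaction energy on its own shifts by 0.9 kcal/mol: at least twice as much; whether either level is right in itself, these counts do not say.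

This pair's own difference changes by 0.9 kcal/mol between the two settings, within the rule's 0.9 kcal/mol; and the 4-nitrophenyl member keeps the lower reaction energy from M06-2X/def2-TZVP to ωB97M-V/def2-TZVP.

How often such an estimate holds was counted on some computed cases of the class; for further cases it may hold less often.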